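Start with what sits around the reacting atoms. In the quinone `O=C1C=C(Br)C(=O)[CH:10]=[CH:9]1` the carbons C9 and C10 each carry one hydrogen, and each is bonded to a ring carbonyl carbon. The bromine sits on the other double bond of the six-membered ring. In the peracid `FC(F)(F)[C:7](=[O:2])[O:3][OH:5]` the carbonyl carbon C7 bears a trifluoromethyl group, the carbonyl oxygen O2 and the peroxide oxygen O3. O3 is bonded to O5, which holds H5.

To reach `O=C1C(Br)=CC(=O)[C@@H:9]2[O:5][C@H:10]12` and `[O:3]=[C:7]([OH:2])C(F)(F)F`, C9-O5 forms and C10-O5 forms, which closes the epoxide ring. O5-O3 breaks and O5-H5 breaks, and H5-O2 forms on the acid side.

The forecaster reasoned that the trifluoromethyl group should make O5 a good electrophile and the acid a good leaving group. It reasoned that this would help the oxygen transfer. The forecaster argued that the two carbonyl groups beside C9 and C10 would leave this double bond a weak nucleophile, and that the bromine would pull density away further. It therefore expected a climb above that of a simple alkene with the same peracid. For the reaction energy the forecaster reasoned that a weak peroxide bond would be traded for two strong carbon-oxygen bonds. It thought that lost conjugation and the new small ring would take something back, and it expected a large release all the same.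

A word on conventions comes before any energy: unless something else is named, an energy here is an electronic energy at ωB97M-V/def2-TZVP on geometries from B3LYP-D3(BJ)/def2-SVP in the gas phase, and a barrier is counted from the separated molecules. For this oxygen transfer the calculation finds a barrier in electronic energy above the separated molecules at ωB97M-V/def2-TZVP//B3LYP-D3(BJ)/def2-SVP in the gas phase that comes to 27.0 kcal/mol. On the height of the climb, the blind forecast of 22.0 kcal/mol for the barrier in electronic energy above the separated molecules at ωB97M-V/def2-TZVP//B3LYP-D3(BJ)/def2-SVP in the gas phase was 5.0 kcal/mol too low. The blind forecast of -55.0 kcal/mol for the reaction energy in electronic energy between the separate, relaxed molecules of the two sides at ωB97M-V/def2-TZVP//B3LYP-D3(BJ)/def2-SVP in the gas phase was 7.9 kcal/mol too low.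

The same saddle point can be quoted in other kinds of energy. For the zero-point step, going from electronic energy to electronic energy with zero-point energy at B3LYP-D3(BJ)/def2-SVP in the gas phase moves the barrier, counted from the separated molecules, by 0.8 kcal/mol, which counts as about the same. The enthalpy of activation is the difference in heat content between the saddle point and the starting point, thermal energy included. For that step, going from electronic energy to enthalpy at B3LYP-D3(BJ)/def2-SVP in the gas phase moves the barrier, counted from the separated molecules, by 0.6 kcal/mol, which counts as about the same. With the free energy, going from electronic energy to free energy (harmonic, 1 atm) at B3LYP-D3(BJ)/def2-SVP in the gas phase raises the barrier, counted from the separated molecules, by 9.7 kcal/mol. At the other standard state one obtains a barrier in free energy (harmonic, 1 M) above the separated molecules at ωB97M-V/def2-TZVP//B3LYP-D3(BJ)/def2-SVP in the gas phase that comes to 34.8 kcal/mol. Treating the low modes differently leaves a barrier in free energy (low modes after Grimme, 1 M) above the separated molecules at ωB97M-V/def2-TZVP//B3LYP-D3(BJ)/def2-SVP in the gas phase that comes to 37.4 kcal/mol.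

The other question is where the count starts. The two partners can first form a complex, and from there the optimised structures yield a barrier in electronic energy above the complex of the two partners at ωB97M-V/def2-TZVP//B3LYP-D3(BJ)/def2-SVP in the gas phase that comes to 31.7 kcal/mol.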